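Start where nothing has happened yet, and ask only what the drawings allow. One partner is `C/[N+:3]([CH2-:7])=[CH:9]\C#N`: N3 carries a formal positive charge and a methyl group, C7 is a methylene end with a formal negative charge, and C9 carries a hydrogen and the cyano group. The other partner is `CC[C:1]#[CH:8]`, an alkyne whose C1 bears the ethyl group and whose C8 bears only hydrogen. The product is `CC[C:1]1=[CH:8][C@@H:9](C#N)[N:3](C)[CH2:7]1`, a five-membered ring.

What has to change to get from the one drawing to the other? C9-C8 forms and C7-C1 forms. C8-C1 drops to a double bond, and N3-C9 drops to a single bond. The formal charges on N3 and C7 are gone in the product, where N3 is a plain amine nitrogen in the ring. That is all the structures say. They are silent on the rest, and a sceptic has to list what is still open. How distant are the carbon atoms of the two partners at the start of the stretch in which the bonds change, and what has been paid in energy by then? Where on that stretch does the transition state lie? Do the two new bonds advance as a pair, or does one of them go ahead? How high is the barrier, and does the answer depend on the method?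

None of these can be discussed until the words are fixed. For the bonds, by bond order is meant the Wiberg bond order in the IAO basis, by charge the IAO charge. For the energies, barriers are counted from the complex of the two partners; unless something else is named they are given in electronic energy, in the gas phase, at B3LYP-D3(BJ)/def2-SVP.

Now the reactant end. The things to look at are the two gaps between the partners, from C9 to C8 and from C7 to C1, and the energy that goes with them. In the calculation, 4% into the stretch of the path in which the bonds change, the electronic energy at B3LYP-D3(BJ)/def2-SVP in the gas phase stands at 3.2 kcal/mol above the complex of the two partners; C9-C8 is 2.77 Å long (bond order 0.06), C7-C1 is 2.76 Å long (0.06).

The next thing to know is where the top of the path stands. The computed path says that the transition state lies at 33% of the stretch of the path in which the bonds change. Is that a transition state with the new bonds already there, or one with the bonds still to come? Judged by how far the bond changes have come, the transition state is early.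

Then the question of the pair. The two ends of the alkyne are different, one with an ethyl group and one with hydrogen, and the two ends of the other partner are different too, so the question is a fair one. At the top, at the transition state, C7-C1 and C9-C8 are about equally far along. As for the whole stretch, along the path the bonds change in one stage.

Beyond the top, the place to check is the middle of the stretch, again with an eye on the same two distances and their bond orders. There, 50% into the stretch of the path in which the bonds change, the electronic energy at B3LYP-D3(BJ)/def2-SVP in the gas phase stands at 2.3 kcal/mol above the complex of the two partners; C9-C8 is 2.27 Å long (bond order 0.43), C7-C1 is 2.12 Å long (0.51). Each bond has its own midpoint as well: C7-C1 is half changed at 50% of the stretch of the path in which the bonds change, and C9-C8 is half changed at 54% of that stretch.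

What remains is the height of the climb itself. The path's own method yields a barrier of 6.8 kcal/mol in electronic energy above the complex of the two partners at B3LYP-D3(BJ)/def2-SVP in the gas phase. A sceptic asks for a second opinion on the same geometries, and the second method returns a barrier of 8.1 kcal/mol in electronic energy above the complex of the two partners at ωB97M-V/def2-TZVP//B3LYP-D3(BJ)/def2-SVP in the gas phase.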